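In the reactant, `CC(C)(C)[C:2]([O:3][CH2:8][CH:9]=[CH2:5])=[S:7]`, C2 carries a tert-butyl group and two heteroatoms: S7 by a double bond and O3 by a single bond. O3 carries the allyl chain: C8 is a methylene group, C9 bears one hydrogen, and C5 is the terminal methylene end, double-bonded to C9. S7 is bonded to C2 alone. The product is `CC(C)(C)[C:2](=[O:3])[S:7][CH2:5][CH:9]=[CH2:8]`. The step drawn here, read from left to right, is a concerted [3,3] rearrangement of an O-allylic thiono compound to the S-allylic thiolo compound. The reacting atoms run as a chain S7, C2, O3, C8, C9, C5, with S7 and C5 at its two ends. S7-C5 forms and O3-C8 breaks. C2-O3 rises to a double bond and S7-C2 drops to a single bond. C8-C9 rises to a double bond and C9-C5 drops to a single bond. In the product, C5 is the methylene group on S7 and C8 is the terminal methylene end. At the saddle point the reacting atoms form a ring of six atoms, a boat. The geometries come from B3LYP-D3(BJ)/def2-SVP; the barriers, electronic energies in the gas phase, count from the reactant at its lowest located minimum. Between B3LYP-D3(BJ)/def2-SVP and ωB97M-V/def2-TZVP this step's barrier moves by +5.4 kcal/mol: from 27.6 kcal/mol to 33.0 kcal/mol. For that change the class's median is +5.1 kcal/mol over 201 steps computed alike; eight of ten lie between +4.1 kcal/mol and +5.8 kcal/mol; this step lies inside that span. What carries over to a next step computed alike is the barrier at B3LYP-D3(BJ)/def2-SVP plus the class's median, with an allowance of 1.0 kcal/mol, as an estimate of the barrier at ωB97M-V/def2-TZVP: eight of ten or more of the counted steps lay inside. This step's own two misses: 5.4 kcal/mol with nothing added, 0.3 kcal/mol with the median added (32.7 kcal/mol against 33.0 kcal/mol); the second is within the allowance. This step is one of the 201 steps counted.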